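`Fc1c(F)c(F)c([C:1]2=[CH:4][CH:9]=[CH:5]C[CH2:3]2)c(F)c1F`

Question: how does the hydrogen H3 travel from C3 to C5 in the cyclohexadiene `Fc1c(F)c(F)c(C2=CC=CCC2)c(F)c1F`, and how high is the barrier on the way?

Start with the groups around the reacting atoms, read from the labelled reactant `Fc1c(F)c(F)c([C:1]2=[CH:4][CH:9]=[CH:5]C[CH2:3]2)c(F)c1F`. C1 is a ring carbon that carries the pentafluorophenyl group. On one side C1 is joined to C3, a saturated carbon that holds H3. On the other side C1 is double-bonded to C4, which is joined to C9, and C9 is double-bonded to C5. An unlabelled methylene carbon links C5 back to C3 and completes the ring of the drawn molecule, which has six members. The fluorinated ring itself is drawn the same on both sides of the arrow.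

The product is `Fc1c(F)c(F)c([C:1]2=[CH:3]C[CH2:5][CH:9]=[CH:4]2)c(F)c1F`. Comparing the two drawings gives the list of changes. H3-C3 breaks and H3-C5 forms. C3-C1 rises to a double bond, and C4-C9 rises to a double bond. C1-C4 drops to a single bond, and C9-C5 drops to a single bond. The diene unit has thus shifted along the chain from C3 to C5, while the aryl group stays on C1.

Three things are open. Do the two bonds to H3 change jointly or in sequence? Where on the path does the transition state lie? How high is the top?

Two conventions are needed before any value appears. On bonding, charges are IAO charges and bond orders are Wiberg bond orders in the IAO basis. On energies, barriers are counted from the minimum at the reactant end of the path; unless something else is named they are given in electronic energy, in the gas phase, at B3LYP-D3(BJ)/def2-SVP.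

Now walk the path from the reactant end, watching the distance of H3 to each of its two carbon partners. In the calculation, 8% into the stretch of the path in which the bonds change, the electronic energy at B3LYP-D3(BJ)/def2-SVP in the gas phase stands at 21.5 kcal/mol above the minimum at the reactant end of the path; H3-C5 is 1.99 Å long (bond order 0.05), H3-C3 is 1.13 Å long (0.86).

The next thing to look at is the top of the path, and how the hydrogen is shared between the two carbons there. The computed path shows that 50% into that stretch the energy stands at 44.3 kcal/mol; H3-C5 is 1.51 Å long (bond order 0.44), H3-C3 is 1.52 Å long (0.43). As for the location of the saddle point, the transition state comes at 50% of the stretch of the path in which the bonds change.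

The height of the top is a barrier in electronic energy above the minimum at the reactant end of the path at B3LYP-D3(BJ)/def2-SVP in the gas phase that comes to 44.3 kcal/mol. A single-point energy on the same geometries yields a barrier in electronic energy above the minimum at the reactant end of the path at ωB97M-V/def2-TZVP//B3LYP-D3(BJ)/def2-SVP in the gas phase that comes to 45.2 kcal/mol.

What remains on the product side is to check where H3 stands relative to C5 and to the carbon it has left. Close to the product end, 93% into the stretch of the path in which the bonds change, the electronic energy at B3LYP-D3(BJ)/def2-SVP in the gas phase stands at 22.2 kcal/mol above the minimum at the reactant end of the path; H3-C5 is 1.13 Å long (bond order 0.86), H3-C3 is 2.00 Å long (0.05).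

On the question of sequence, along the path H3-C3 and H3-C5 change together.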